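In `CCOC(=O)C(C)(C)[C:2]#[CH:5].C[S:3][OH:4]>>CCOC(=O)C(C)(C)/[CH:2]=[CH:5]/[S@:3](C)=[O:4]`, the bonds to be made are C2-H4 and C5-S3, and the bond to be broken is O4-H4. H4 leaves O4 for C2, S3 attaches to C5, and O4 stays on S3 as the sulfoxide oxygen. The alkyne carbons C2 and C5 carry a triple bond in the reactant and a double bond in the product, the S3-O4 bond goes from single to double, and the quaternary carbon bearing the ester group stays on C2. As drawn, from left to right, this step is a syn addition of a sulfenic acid to an alkyne over five centres, giving the vinyl sulfoxide.

How high is the saddle point between these structures, and how much does that height depend on the quantity chosen to express it? Which kind of energy is quoted, and which method stands behind it? Energies are given in electronic energy at ωB97M-V/def2-TZVP//B3LYP-D3(BJ)/def2-SVP in the gas phase and a barrier is counted from the separated molecules, unless something else is named. In the calculation, the step has a 14.0 kcal/mol barrier above the separated molecules, in electronic energy at ωB97M-V/def2-TZVP//B3LYP-D3(BJ)/def2-SVP in the gas phase.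

Zero-point energy is the vibrational energy that a molecule retains even in its lowest state. With that term included, the step shows a 12.6 kcal/mol barrier above the separated molecules, in electronic energy with zero-point energy at ωB97M-V/def2-TZVP//B3LYP-D3(BJ)/def2-SVP in the gas phase. Enthalpy comes next, with a 12.0 kcal/mol barrier above the separated molecules, in enthalpy at ωB97M-V/def2-TZVP//B3LYP-D3(BJ)/def2-SVP in the gas phase. Free energy then brings a 25.1 kcal/mol barrier above the separated molecules, in free energy (harmonic, 1 atm) at ωB97M-V/def2-TZVP//B3LYP-D3(BJ)/def2-SVP in the gas phase. The treatment of low modes is the next choice, and it brings a 25.9 kcal/mol barrier above the separated molecules, in free energy (low modes after Grimme, 1 atm) at ωB97M-V/def2-TZVP//B3LYP-D3(BJ)/def2-SVP in the gas phase. Changing the standard state gives a 23.2 kcal/mol barrier above the separated molecules, in free energy (harmonic, 1 M) at ωB97M-V/def2-TZVP//B3LYP-D3(BJ)/def2-SVP in the gas phase, and the same change with the low modes so treated gives a 24.0 kcal/mol barrier above the separated molecules, in free energy (low modes after Grimme, 1 M) at ωB97M-V/def2-TZVP//B3LYP-D3(BJ)/def2-SVP in the gas phase.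

What happens to the barrier when only the method changes? With the saddle point and the minima on both sides kept as optimised at B3LYP-D3(BJ)/def2-SVP, the barrier in electronic energy above the separated molecules in the gas phase comes to 7.3 kcal/mol at B3LYP-D3(BJ)/def2-SVP, 10.1 kcal/mol at B3LYP-D3(BJ)/def2-TZVP, 17.1 kcal/mol at M06-2X/6-311+G(d,p), 12.3 kcal/mol at ωB97X-D/def2-SVP and 14.0 kcal/mol at ωB97M-V/def2-TZVP. Set against the geometry's own level, in electronic energy in the gas phase, the change from B3LYP-D3(BJ)/def2-SVP to B3LYP-D3(BJ)/def2-TZVP//B3LYP-D3(BJ)/def2-SVP raises the barrier, counted from the separated molecules, by 2.8 kcal/mol. For a second functional, in electronic energy in the gas phase, the change from B3LYP-D3(BJ)/def2-SVP to M06-2X/6-311+G(d,p)//B3LYP-D3(BJ)/def2-SVP raises the barrier, counted from the separated molecules, by 9.8 kcal/mol. For a third, in electronic energy in the gas phase, the change from B3LYP-D3(BJ)/def2-SVP to ωB97X-D/def2-SVP//B3LYP-D3(BJ)/def2-SVP raises the barrier, counted from the separated molecules, by 5.0 kcal/mol.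

A continuum solvent is the final variation, taken at the level of the geometries. At B3LYP-D3(BJ)/def2-SVP, in electronic energy, a conductor-like polarizable continuum model of acetonitrile in place of the gas phase raises the barrier, counted from the separated molecules, by 3.0 kcal/mol, and at B3LYP-D3(BJ)/def2-SVP, in electronic energy, the SMD (solvation model based on density) continuum model of acetonitrile in place of the gas phase raises the barrier, counted from the separated molecules, by 2.9 kcal/mol. For the second solvent, at B3LYP-D3(BJ)/def2-SVP, in electronic energy, a conductor-like polarizable continuum model of toluene in place of the gas phase raises the barrier, counted from the separated molecules, by 1.8 kcal/mol, and at B3LYP-D3(BJ)/def2-SVP, in electronic energy, the SMD (solvation model based on density) continuum model of toluene in place of the gas phase raises the barrier, counted from the separated molecules, by 1.6 kcal/mol.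

Where does the step end? The step shows a reaction energy that comes to -23.6 kcal/mol between the minima at the two ends of the path, in electronic energy at ωB97M-V/def2-TZVP//B3LYP-D3(BJ)/def2-SVP in the gas phase. The step has a reaction energy that comes to -15.0 kcal/mol between the minima at the two ends of the path, in electronic energy at B3LYP-D3(BJ)/def2-SVP in the gas phase.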